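Which groups sit on or next to the reacting atoms of `F[C:2]1=[CH:6][CH2:4]C[CH2:5]1>>F[C:2]1=[CH:5]C[CH:4]=[CH:6]1.[H][H]`? C2 carries the fluorine and holds the double bond to C6. C6 bears one hydrogen. C4 is bonded to C6, and C5 is bonded to C2. Both C4 and C5 are methylene carbons: C4 holds H4 and one further hydrogen, C5 holds H5 and one further hydrogen.

How are these atoms joined up? The reactant `F[C:2]1=[CH:6][CH2:4]C[CH2:5]1` has a five-membered ring, and going round it one meets C2, C6, C4, an unlabelled methylene and C5. That methylene stands between C4 and C5 and bears no label on either side of the arrow, so it stays a methylene with both its hydrogens.

What leaves the ring? H4 comes off C4 and H5 comes off C5, and the pair departs as a single molecule, `[H][H]`. The two carbons that give up these hydrogens are not neighbours: the unlabelled methylene lies between them on one side, C6 and C2 on the other.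

What remains? The ring of `F[C:2]1=[CH:5]C[CH:4]=[CH:6]1` still has five members and the fluorine still stands on C2. The reactant holds one double bond, this product two: C2 is now doubly bonded to C5, and C4 is doubly bonded to C6. The link between C2 and C6 is single here. C4 and C5 each keep one hydrogen, and C6 keeps its own. Two bonds break and one forms, and three ring bonds change order.

How high is the barrier to this step?

No structure was relaxed in a solvent: each number there rests on single points at the gas-phase geometries and is set against the gas phase; energies are electronic, at B3LYP-D3(BJ)/def2-SVP, the barrier counted from the minimum at the reactant end of the path; 0.5 kcal/mol or less counts as about the same. The calculation gives a barrier of 62.2 kcal/mol in the gas phase. The conductor-like model lowers the barrier by 0.5 kcal/mol in acetonitrile and lowers it by 0.3 kcal/mol in toluene: both count as about the same as in the gas phase. SMD lowers the barrier by 0.2 kcal/mol in acetonitrile and raises it by 0.1 kcal/mol in toluene: both count as about the same as in the gas phase. For each solvent the two continuum models, the conductor-like one and SMD, give barriers within 0.5 kcal/mol of each other.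

By charge is meant the IAO charge. The named atoms are the ring carbons C2, C4, C5 and C6 and the hydrogens H5 and H4; at them H4-C4 breaks, C5-H5 breaks, H4-H5 forms, C4-C6 rises to a double bond, C2-C5 rises to a double bond, and C6-C2 drops to a single bond. At the transition state the named atoms bear 0.39 e less charge, signs aside, than at the reactant end of the path. Take 100 steps computed alike whose named atoms bear over 0.10 e less charge, signs aside, at the transition state: acetonitrile in the conductor-like model lowers the barrier in 31 of them, leaves it about the same in 36 and raises it in 33; this step is among the 36 with about the same barrier; in SMD acetonitrile leaves this step's barrier about the same.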